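In `C/[N:7]=[CH:9]/[O:6][C:8](=O)c1cccc(F)c1>>C[N:7]([CH:9]=[O:6])[C:8](=O)c1cccc(F)c1`, a methyl group sits on N7, a single hydrogen on C9, and a carbonyl carbon, C8, on O6. As drawn, from left to right, this step is a Mumm rearrangement. The reactant is an acylated imidate, an open chain with no ring other than the benzene ring of the aroyl group. Its backbone runs from the methyl carbon through N7, C9 and O6 to C8. N7 is doubly bonded to C9 and carries the methyl group as its one other substituent, along with a lone pair. C9 is singly bonded to O6, and O6 is singly bonded to C8. C8 bears a carbonyl oxygen and the aromatic ring, in which a fluorine atom stands meta to the point of attachment. No atom of the reactant carries a formal charge, and neither does any atom of the product. Four bonds change among the four reacting atoms N7, C9, O6 and C8. The N7-C8 bond forms as a new bond. The O6-C8 bond breaks. C9-O6 rises to a double bond, and C9-N7 drops to a single bond. The carbonyl oxygen on C8, the aromatic ring with its fluorine atom, the methyl group on N7 and the hydrogen on C9 stand outside these changes. In the product, an imide, N7 now bears three carbon substituents: the methyl group, the formyl carbon C9 and the aroyl carbon C8, and O6 is the carbonyl oxygen of the formyl group. Electronic energies in the gas phase, barriers from the reactant at its lowest located minimum; both levels on geometries from B3LYP-D3(BJ)/def2-SVP. This step's barrier reads 22.6 kcal/mol at B3LYP-D3(BJ)/def2-SVP and 24.3 kcal/mol at ωB97M-V/def2-TZVP, a move by +1.7 kcal/mol. Eight of ten of the 110 steps of its class computed alike show a move between +0.8 kcal/mol and +2.7 kcal/mol, with a median of +1.9 kcal/mol: this step lies inside that span. The barrier at B3LYP-D3(BJ)/def2-SVP with the class's median added came within 1.1 kcal/mol of the barrier at ωB97M-V/def2-TZVP in eight of ten or more of these steps: allow for as much on a next step of the class. For this step the sum is 24.5 kcal/mol and the barrier at ωB97M-V/def2-TZVP 24.3 kcal/mol: 0.2 kcal/mol apart, within the allowance; taken as it is, the barrier at B3LYP-D3(BJ)/def2-SVP misses that at ωB97M-V/def2-TZVP by 1.7 kcal/mol; this step is one of the 110 steps counted.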